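`Oc1ccc(/[C:11]([CH:3]=[CH2:10])=[CH:5]/[CH:1]=[CH:6]\[CH3:4])cc1>>Oc1ccc([C:11](=[CH:3]/[CH3:10])/[CH:5]=[CH:1]\[CH:6]=[CH2:4])cc1`

`F/[C:11]([CH:3]=[CH2:10])=[CH:5]/[CH:1]=[CH:6]\[CH3:4]>>F[C:11](=[CH:3]/[CH3:10])/[CH:5]=[CH:1]\[CH:6]=[CH2:4]`

As drawn, from left to right, either reaction is a [1,7]-sigmatropic hydrogen shift.

The single change between the two structures is the group on C11: a 4-hydroxyphenyl group in the 4-hydroxyphenyl member, a fluorine atom in the fluoro member. The rest of the two reactants is identical. Each is an open-chain conjugated triene of seven carbons, running C10, C3, C11, C5, C1, C6, C4, with a methylene end at C10 and a methyl group at C4. In both members, H4 passes from C4 to C10: H4-C4 breaks and H4-C10 forms. In the same step, C4-C6, C1-C5 and C11-C3 each rise to a double bond, and C6-C1, C5-C11 and C3-C10 each drop to a single bond. C11, which carries the varied group, takes part in neither H4-C4 nor H4-C10. C3 stands between C11 and C10, and C5, C1 and C6 stand between C11 and C4. In the 4-hydroxyphenyl member, the ring is joined to C11 through the ring carbon opposite the hydroxyl group, and no bond of the ring or the hydroxyl group changes as drawn. Each product is again a conjugated triene of the seven chain carbons, now with a methylene end at C4 and a methyl group at C10, and the varied group remains on C11.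

Both members' barriers are counted from the reactant at its lowest located minimum; two barriers that lie 1.0 kcal/mol or less apart count as too close to call; the geometries come from the gas phase for both media; the kind of energy and the level stay the same throughout: electronic energy, at B3LYP-D3(BJ)/def2-SVP.

In the gas phase the calculation gives 21.8 kcal/mol for the 4-hydroxyphenyl member and 23.3 kcal/mol for the fluoro member: the two lie 1.5 kcal/mol apart, and the 4-hydroxyphenyl member has the lower barrier.

The 4-hydroxyphenyl member's barrier stands at 22.2 kcal/mol and the fluoro member's at 23.6 kcal/mol in a conductor-like polarizable continuum model of acetonitrile: the two lie 1.4 kcal/mol apart, and the 4-hydroxyphenyl member has the lower barrier.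

Going from the gas phase to the conductor-like model of acetonitrile, the barrier of the 4-hydroxyphenyl member moves by +0.4 kcal/mol, that of the fluoro member by +0.3 kcal/mol: the gap (the fluoro member's barrier less the 4-hydroxyphenyl member's) goes from +1.5 kcal/mol to +1.4 kcal/mol and so moves by 0.1 kcal/mol.

Over 164 counted pairs, made of 66 reactions of this class, the sizes of the moves have these medians: 0.5 kcal/mol for a barrier, 0.1 kcal/mol for a gap; for eight of ten gaps the move is 0.5 kcal/mol or less; the order that is called in the gas phase, in 102 pairs, stands in the conductor-like model of acetonitrile in 95, is turned round in none and is too close to call in 7; this pair is among those counted.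

Should a further pair of this class come up, carry the gap over from the gas phase to the conductor-like model of acetonitrile unchanged and allow 0.5 kcal/mol, which covers eight cases of ten; a barrier by itself moves by 0.5 kcal/mol in the median, at least twice as far as a gap (0.1 kcal/mol); the 0.5 kcal/mol comes from the spread of the gaps' moves and says nothing of the error of the continuum model.

This pair's gap moves by 0.1 kcal/mol, within the allowance of 0.5 kcal/mol; the order of the two holds, with the 4-hydroxyphenyl member the lower in the gas phase as in the conductor-like model of acetonitrile.

How often such an estimate holds was counted on some computed cases of the class; for further cases it may hold less often.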